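I start at the reactant end, with every bond still as drawn. The molecule is `N[O:6][CH:4](N)[CH2:7][OH:5]`. C4 carries an amino group and the oxygen O6, which in turn carries its own amino group. Next to C4 stands the methylene carbon C7, and C7 holds the hydroxyl oxygen O5. The product is `N[O:6][CH2:7][CH:4](N)[OH:5]`. I compare the two drawings atom by atom. O6 now stands on C7. O5 now stands on C4. The two oxygens have swapped carbons across the bond that joins C4 and C7.

I write down the bookkeeping. C4-O6 breaks. C7-O5 breaks. C4-O5 forms. C7-O6 forms. The four reacting atoms, C4, C7, O5 and O6, make a ring of four atoms at the transition state. That much I read from the structures.

Now the open questions. Do the four bonds change together or one after the other? Where on the path does the transition state lie? How high is the barrier?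

I need conventions before I look at any number. For the energies, the level is B3LYP-D3(BJ)/def2-SVP in the gas phase and the energies are given in electronic energy, unless something else is named; a barrier is counted from the minimum at the reactant end of the path. For the bonds, by bond order is meant the Wiberg bond order in the IAO basis, by charge the IAO charge.

I commit to walking the path from reactant to product. I stop near the middle of the stretch and look at all four contacts of the ring. What does each oxygen still hold, and what does it already reach for? In the calculation, 51% into the stretch of the path in which the bonds change, the electronic energy at B3LYP-D3(BJ)/def2-SVP in the gas phase stands at 67.1 kcal/mol above the minimum at the reactant end of the path; C4-O5 is 2.09 Å long (bond order 0.17), C7-O6 is 2.10 Å long (0.19), C4-O6 is 2.33 Å long (0.22), C7-O5 is 1.68 Å long (0.68).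

I note those four values and move on. The sequence question comes next, and I take the pair that shares C4. That carbon gives up one oxygen and takes on the other. Here along the path C4-O6 changes before C4-O5. Then the pair that shares O6, the oxygen that moves from one carbon to its neighbour: along the path C7-O6 lags behind C4-O6. Then the two bonds that break: along the path C4-O6 changes before C7-O5. On the overall shape, along the path the bonds change in one stage.

Where is the top? The computed path says that the transition state lies at 60% of the stretch of the path in which the bonds change. How do the bonds stand against each other there? I ask about the two breaking bonds, and C4-O6 is further along than C7-O5 at the transition state.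

I go past the top and stop once more on the product side. The thing to watch now is the two new contacts, O5 to C4 and O6 to C7, beside what remains of the old ones. At this stop, 75% into the stretch of the path in which the bonds change, the electronic energy at B3LYP-D3(BJ)/def2-SVP in the gas phase stands at 58.0 kcal/mol above the minimum at the reactant end of the path; C4-O5 is 1.91 Å long (bond order 0.53), C7-O6 is 1.73 Å long (0.68), C4-O6 is 2.42 Å long (0.03), C7-O5 is 2.03 Å long (0.19).

One question is left, the height of the climb. The path itself has a barrier of 71.7 kcal/mol in electronic energy above the minimum at the reactant end of the path at B3LYP-D3(BJ)/def2-SVP in the gas phase. A single-point energy on the same geometries yields a barrier of 75.9 kcal/mol in electronic energy above the minimum at the reactant end of the path at ωB97M-V/def2-TZVP//B3LYP-D3(BJ)/def2-SVP in the gas phase.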